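`C[Si:7](C)(C)[C@@H:9]1[CH:1]=[CH:8][CH:4]=[C:6]1c1ccoc1`

A: Start with what is drawn. The reactant is a five-membered carbon ring with a furan ring attached. The trimethylsilyl group sits on C9, and the neighbours of C9 in the ring are C6 and C1. C6 carries the furan ring, while C1 carries a hydrogen.

B: Write out the step.

A: The step as drawn is `C[Si:7](C)(C)[C@@H:9]1[CH:1]=[CH:8][CH:4]=[C:6]1c1ccoc1>>C[Si:7](C)(C)[C@H:1]1[CH:9]=[C:6](c2ccoc2)[CH:4]=[CH:8]1`.

A: As drawn, from left to right, this step is a [1,5]-sigmatropic shift of a silyl group around a cyclopentadiene ring.

B: Which bonds change?

A: Si7-C1 forms and Si7-C9 breaks. In the ring, C9-C6 rises to a double bond and C1-C8 drops to a single bond. C8-C4 rises to a double bond and C4-C6 drops to a single bond.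

B: What would one have expected from these structures?

A: The forecaster pictured silicon bridging C9 and C1 with partial bonds to both. It thought the long, weak silicon-carbon bonds should make that bridge easy to reach. The forecaster reasoned that the furan ring should perturb the barrier only slightly because it stood at neither end of the migration. The forecaster expected the product to be the more stable side because silicon would move away from the carbon bearing the furan ring.

B: How high does the path go?

A: Unless something else is named, an energy here is an electronic energy at ωB97M-V/def2-TZVP on geometries from B3LYP-D3(BJ)/def2-SVP in the gas phase, and a barrier is counted from the reactant at its lowest located minimum. The calculation arrives at a barrier in electronic energy above the reactant at its lowest located minimum at ωB97M-V/def2-TZVP//B3LYP-D3(BJ)/def2-SVP in the gas phase that comes to 13.9 kcal/mol. On the height of the climb, the blind forecast of 14.0 kcal/mol for the barrier in electronic energy above the reactant at its lowest located minimum at ωB97M-V/def2-TZVP//B3LYP-D3(BJ)/def2-SVP in the gas phase came out 0.1 kcal/mol too high, which counts as a hit.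

B: What happens to that figure beyond the bare electronic energy?

A: The first correction gives a barrier in electronic energy with zero-point energy above the reactant at its lowest located minimum at ωB97M-V/def2-TZVP//B3LYP-D3(BJ)/def2-SVP in the gas phase that comes to 13.7 kcal/mol. Next comes a barrier in enthalpy above the reactant at its lowest located minimum at ωB97M-V/def2-TZVP//B3LYP-D3(BJ)/def2-SVP in the gas phase that comes to 13.3 kcal/mol. The free-energy line shows a barrier in free energy (harmonic, 1 atm) above the reactant at its lowest located minimum at ωB97M-V/def2-TZVP//B3LYP-D3(BJ)/def2-SVP in the gas phase that comes to 13.9 kcal/mol.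

B: And the soft vibrations?

A: In the treatment after Grimme, each vibration's entropy lies between that of a harmonic oscillator and that of a free rotor, the softer vibrations standing closer to the rotor, while zero-point energy and enthalpy stay harmonic. That treatment yields a barrier in free energy (low modes after Grimme, 1 atm) above the reactant at its lowest located minimum at ωB97M-V/def2-TZVP//B3LYP-D3(BJ)/def2-SVP in the gas phase that comes to 14.1 kcal/mol.

B: And the standard state?

A: It enters through a barrier in free energy (harmonic, 1 M) above the reactant at its lowest located minimum at ωB97M-V/def2-TZVP//B3LYP-D3(BJ)/def2-SVP in the gas phase that comes to 13.9 kcal/mol. Its partner with the soft vibrations treated anew is a barrier in free energy (low modes after Grimme, 1 M) above the reactant at its lowest located minimum at ωB97M-V/def2-TZVP//B3LYP-D3(BJ)/def2-SVP in the gas phase that comes to 14.1 kcal/mol.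

B: Now hold the structures and vary the method.

A: Keeping the structures of the saddle point and of the minima on both sides as B3LYP-D3(BJ)/def2-SVP gave them, the barrier in electronic energy above the reactant at its lowest located minimum in the gas phase is 15.5 kcal/mol at B3LYP-D3(BJ)/def2-SVP, 15.3 kcal/mol at B3LYP/6-31G(d), 13.8 kcal/mol at M06-2X/6-311+G(d,p), 13.3 kcal/mol at PBE0-D3(BJ)/def2-SVP and 13.9 kcal/mol at ωB97M-V/def2-TZVP.

B: Set each against the level that made the geometries.

A: In electronic energy in the gas phase, the change from B3LYP-D3(BJ)/def2-SVP to B3LYP/6-31G(d)//B3LYP-D3(BJ)/def2-SVP moves the barrier, counted from the reactant at its lowest located minimum, by 0.2 kcal/mol, which counts as about the same. Likewise, in electronic energy in the gas phase, the change from B3LYP-D3(BJ)/def2-SVP to M06-2X/6-311+G(d,p)//B3LYP-D3(BJ)/def2-SVP lowers the barrier, counted from the reactant at its lowest located minimum, by 1.7 kcal/mol. The third comparison is this one: in electronic energy in the gas phase, the change from B3LYP-D3(BJ)/def2-SVP to PBE0-D3(BJ)/def2-SVP//B3LYP-D3(BJ)/def2-SVP lowers the barrier, counted from the reactant at its lowest located minimum, by 2.3 kcal/mol.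

B: Where does the step lead?

A: The path closes on a reaction energy in electronic energy between the minima at the two ends of the path at ωB97M-V/def2-TZVP//B3LYP-D3(BJ)/def2-SVP in the gas phase that comes to 0.5 kcal/mol. Another method gives a reaction energy in electronic energy between the minima at the two ends of the path at B3LYP-D3(BJ)/def2-SVP in the gas phase that comes to 1.1 kcal/mol. The relaxed molecules show a reaction energy in electronic energy between the separate, relaxed molecules of the two sides at ωB97M-V/def2-TZVP//B3LYP-D3(BJ)/def2-SVP in the gas phase that comes to 0.6 kcal/mol. The blind forecast of -2.0 kcal/mol for the reaction energy in electronic energy between the separate, relaxed molecules of the two sides at ωB97M-V/def2-TZVP//B3LYP-D3(BJ)/def2-SVP in the gas phase came out 2.6 kcal/mol too low.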